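Start with the groups on the reacting atoms, as drawn in `O=[C:4]=[CH:7]Br.COC(C[CH:2]=[O:9])OC>>COC(C[C@@H:2]1[C@@H:7](Br)[C:4](=O)[O:9]1)OC`. On the left, C7 carries a bromine and a hydrogen and is double-bonded to C4, and C4 carries the oxygen of a second double bond. In the other molecule, C2 is double-bonded to O9 and carries a hydrogen. Next to C2 sits a methylene group, and beyond that a carbon with two methoxy groups. What has to happen? C7-C2 forms and C4-O9 forms. C7-C4 drops to a single bond, and C2-O9 drops to a single bond. The product as drawn holds a four-membered ring. As drawn, from left to right, this step is a [2+2] cycloaddition of a ketene with a carbonyl compound to a beta-lactone.

Now ask what you mean by the barrier of this step. In which kind of energy do you quote it? From which starting point do you count it? And where does the step end up?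

One convention comes before any number: what follows is electronic energy at ωB97M-V/def2-TZVP on geometries from B3LYP-D3(BJ)/def2-SVP in the gas phase wherever nothing else is named, with each barrier counted from the separated molecules. How high is the saddle point, then? The calculation finds a barrier of 16.3 kcal/mol in electronic energy above the separated molecules at ωB97M-V/def2-TZVP//B3LYP-D3(BJ)/def2-SVP in the gas phase.

Now walk through the kinds of energy, one at a time, starting from this bare electronic energy. Zero-point energy is the energy of vibration that every molecule retains even in its lowest vibrational state. What does that term do to our saddle point? You get a barrier of 18.1 kcal/mol in electronic energy with zero-point energy above the separated molecules at ωB97M-V/def2-TZVP//B3LYP-D3(BJ)/def2-SVP in the gas phase. Next is enthalpy: what stands there? Here you read a barrier of 17.4 kcal/mol in enthalpy above the separated molecules at ωB97M-V/def2-TZVP//B3LYP-D3(BJ)/def2-SVP in the gas phase. Now free energy, with every vibration treated as harmonic. The saddle point carries a barrier of 30.9 kcal/mol in free energy (harmonic, 1 atm) above the separated molecules at ωB97M-V/def2-TZVP//B3LYP-D3(BJ)/def2-SVP in the gas phase. What about the treatment of the low modes? With that treatment you have a barrier of 31.8 kcal/mol in free energy (low modes after Grimme, 1 atm) above the separated molecules at ωB97M-V/def2-TZVP//B3LYP-D3(BJ)/def2-SVP in the gas phase. Then comes the standard state. Moving it, you arrive at a barrier of 29.9 kcal/mol in free energy (low modes after Grimme, 1 M) above the separated molecules at ωB97M-V/def2-TZVP//B3LYP-D3(BJ)/def2-SVP in the gas phase, and beside it stands a barrier of 29.0 kcal/mol in free energy (harmonic, 1 M) above the separated molecules at ωB97M-V/def2-TZVP//B3LYP-D3(BJ)/def2-SVP in the gas phase.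

Up to here every count has begun at the separated molecules. Yet the two molecules can meet and stay together before they react, and the count can begin there. What is the barrier from that point? The calculation places it at a barrier of 22.2 kcal/mol in electronic energy above the complex of the two partners at ωB97M-V/def2-TZVP//B3LYP-D3(BJ)/def2-SVP in the gas phase. And for the free energy with the low modes treated as before? The answer is a barrier of 24.8 kcal/mol in free energy (low modes after Grimme, 1 M) above the complex of the two partners at ωB97M-V/def2-TZVP//B3LYP-D3(BJ)/def2-SVP in the gas phase. How far apart do the two zeros lie? Counted from the complex of the two partners the barrier in electronic energy at B3LYP-D3(BJ)/def2-SVP in the gas phase is 8.9 kcal/mol higher than counted from the separated molecules. Keep basis-set superposition in mind: with a double-zeta basis, partners that sit close use each other's basis functions, so the complex and the saddle point both come out a few kcal/mol too low relative to the separated molecules.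

Now to where the step leads. The path closes with a -29.9 kcal/mol reaction energy in electronic energy between the minima at the two ends of the path at B3LYP-D3(BJ)/def2-SVP in the gas phase. The final number for this step is a -32.6 kcal/mol reaction energy in electronic energy between the minima at the two ends of the path at ωB97M-V/def2-TZVP//B3LYP-D3(BJ)/def2-SVP in the gas phase.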